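Start with what hangs on the chain of three carbons in `C/[C:1](=[CH:2]/[C:5](c1cccc(F)c1)=[O:4])[O:7][SiH3:3]>>C[C:1](/[CH:2]=[C:5](/c1cccc(F)c1)[O:4][SiH3:3])=[O:7]`: a methyl group on C1, one hydrogen on C2, and on C5 a phenyl ring carrying fluorine at a meta position. The step drawn here, read from left to right, is a 1,5-shift of a silyl group between the two oxygens of a silyl enol ether of a 1,3-dicarbonyl compound.

In the reactant, C1 and C2 share a double bond, and C1 also carries O7, which holds the silyl group: the silicon atom Si3 with its three hydrogens. C5 is a ketone carbon, doubly bonded to O4. The drawing places O7 and C5 cis across the double bond between C1 and C2. No atom in the molecule bears a formal charge. Counted along the chain, the atoms from one oxygen to the other are O7, C1, C2, C5 and O4, which makes five atoms, and Si3 stands on the O7 end.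

One bond forms and one breaks: O4-Si3 forms and O7-Si3 breaks. Four further bonds change their order in the same step. C5-C2 rises to a double bond and C1-O7 rises to a double bond, while O4-C5 drops to a single bond and C2-C1 drops to a single bond. No carbon-carbon bond forms or breaks, and the methyl group, the hydrogen on C2 and the fluorophenyl ring all stay on their carbons, so the product is an isomer of the reactant.

What is new in the product sits at the two ends of the chain: C1 now bears a ketone oxygen beside its methyl group, and C5 bears the silylated oxygen O4 beside the fluorophenyl ring, with O4 and C1 cis across the new double bond.

In this class one molecule passes through the saddle point; level, geometries and harmonic frequencies: B3LYP-D3(BJ)/def2-SVP; an ideal gas, 298.15 K, 1 atm; barriers count from the reactant at its lowest located minimum. The Gibbs free energy of activation is the electronic barrier plus the changes in zero-point energy and thermal enthalpy, plus the entropy term, which is minus the temperature times the change in entropy. A correction of +0.5 kcal/mol leads from 4.6 kcal/mol in electronic energy to 5.1 kcal/mol in free energy. The entropy term alone comes to +1.2 kcal/mol: a single molecule keeps its translation and nearly all its rotation on the way to the saddle point. 106 reactions counted for the class: a median correction of +1.2 kcal/mol, four in five between +0.4 kcal/mol and +2.2 kcal/mol; here it lies inside that range. For a further reaction of the class: its electronic barrier plus 1.2 kcal/mol, margin 1.0 kcal/mol: enough in at least four of five counted reactions. Here: 5.8 kcal/mol by the sum, 5.1 kcal/mol by the calculation: 0.7 kcal/mol apart, inside the margin.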